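Exam question: for the step `[H]/[N:3]=[C:6](\O)[O:1][C:8](=C)C>>C=[C:8](C)[NH:3][C:6](O)=[O:1]`, how high is the barrier, how long are the two changing bonds to C8 at the transition state, and what does that transition state look like?

The forecaster pictured a transition state built as a ring of the four atoms C8, O1, C6 and N3, with C8 bridging O1 and N3. In the reactant, C8 is bonded to O1 and carries a methyl group and a methylene end, while C6 carries O1, a hydroxyl group and a double bond to N3. In the product, C8 is bonded to N3, which keeps its hydrogen, and C6 carries the same hydroxyl group and a double bond to O1. C8-N3 forms and C8-O1 breaks, while C6-O1 rises to a double bond and C6-N3 drops to a single bond.

The forecaster reasoned that a shift through a ring of four atoms would be costly by its nature. It argued that an alkene carbon bearing a methyl group would make a poor electrophile for attack by N3. The forecaster thought that C8 would also be unable to stabilise a sideways bridging arrangement the way an allylic or benzylic carbon would. Its vinyl system was expected to stand orthogonal to the ring and to offer scant help. The lone pair of N3 should serve as the nucleophile, and the hydroxyl group on C6 should donate somewhat into the ring. The forecaster concluded that neither help would remove the geometric cost of the ring. It inferred a figure for the barrier from these points. For the lengths, the forecaster reasoned that in a tight ring of four atoms the two partial bonds to C8 would be comparable. It expected C8-O1 to be stretched beyond a normal single bond, with O1 holding on as N3 approaches. It guessed a length for each of the two bonds. The forecaster judged the transition state central.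

In the calculation, the path has a single stage. Its saddle point carries a single imaginary frequency of 743i cm-1. Of the stretching of the two forming and breaking bonds in the imaginary mode, C8-N3 makes up 50%.

Now the height of that saddle point. The level is ωB97M-V/def2-TZVP//B3LYP-D3(BJ)/def2-SVP in the gas phase and the energies are given in electronic energy, unless something else is named; a barrier is counted from the minimum at the reactant end of the path. The climb comes out as a barrier in electronic energy above the minimum at the reactant end of the path at ωB97M-V/def2-TZVP//B3LYP-D3(BJ)/def2-SVP in the gas phase that comes to 47.5 kcal/mol. The blind forecast of 45.0 kcal/mol for the barrier in electronic energy above the minimum at the reactant end of the path at ωB97M-V/def2-TZVP//B3LYP-D3(BJ)/def2-SVP in the gas phase came out 2.5 kcal/mol too low. The step as a whole comes with a reaction energy of -20.0 kcal/mol in electronic energy between the minima at the two ends of the path at ωB97M-V/def2-TZVP//B3LYP-D3(BJ)/def2-SVP in the gas phase.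

Next, the two bonds to C8. The path ends with C8-N3 measuring 1.41 Å at the product end of the path, and the optimised transition state has C8-N3 measuring 1.92 Å at the transition state. The forecast of 1.95 Å for C8-N3 came out 0.03 Å too long, which counts as a hit. The path begins with C8-O1 measuring 1.40 Å at the reactant end of the path, and the transition state has C8-O1 measuring 1.84 Å at the transition state. The forecast of 1.90 Å for C8-O1 came out 0.06 Å too long, which counts as a hit.

How far have the bonds come at the transition state? Charges are IAO charges and bond orders are Wiberg bond orders in the IAO basis, at B3LYP-D3(BJ)/def2-SVP. The oxygen appears as O1 with a charge of -0.31 e at the reactant end of the path and O1 with a charge of -0.43 e at the transition state. The migrating carbon has C8 with a charge of 0.22 e at the reactant end of the path and C8 with a charge of 0.27 e at the transition state. The transition state has a bond order of 0.45 for C8-N3 and a bond order of 0.46 for C8-O1. Around C6 stand a bond order of 1.31 for C6-O1 and a bond order of 1.48 for C6-N3. C8-N3 has made 42% of its change in bond order, and C8-O1 has made 51% of its change in bond order. The two forming and breaking bonds have made 47% of their change in bond order on average, which comes with a synchronicity of 0.90 at the transition state. As for the look of the transition state, the blind forecast that the transition state would be central holds: the transition state is central.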